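Which bonds have to be made and broken, by their atom labels? Read them off this reaction: `[H]/N=[CH:6]\[CH:2](N)[N:4](C)[C:7](=O)O>>C/[N:4]=[CH:2]/N.[H]/N=[CH:6]\[C:7](=O)O`. In this step a carbon-carbon bond forms, a carbon-carbon bond breaks, a carbon-nitrogen bond breaks and a carbon-nitrogen single bond becomes a double bond; the steps of its class, steps that start from one molecule, taken from two public data sets and computed anew, all share this pattern of bonds between the same elements. For the class it counts which bonds change and which of them share an atom, nothing else in the molecule; no member has more than 10 non-hydrogen atoms.

You can name them straight away: C7-C6 forms, C2-C6 breaks, N4-C7 breaks, and C2-N4 rises to a double bond. What is the starting molecule? It is a carbamic acid whose nitrogen, N4, bears a methyl group and is joined to C2. What sits at C2? You find an amino group, one hydrogen, N4 and C6. C6 is the carbon of an imine: it bears one hydrogen and a double bond to a nitrogen that carries a hydrogen of its own. C7 is the carboxyl carbon, with its doubly bonded oxygen and its hydroxyl group, and N4 is its one other neighbour. What shape do the reacting atoms take at the saddle point? C2, N4, C7 and C6 form a ring of four atoms there. And what comes out? You get two molecules. One is an amidine, in which C2 now bears a double bond to the methylated N4 beside its amino group. The other is an imine whose carbon, C6, now bears the carboxyl group.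

Barriers from the minimum at the reactant end of the path, in electronic energy, in the gas phase, on geometries optimised at B3LYP-D3(BJ)/def2-SVP. 78.2 kcal/mol at B3LYP/def2-SVP, 77.7 kcal/mol at B3LYP-D3(BJ)/def2-SVP: this step's barrier moves by -0.5 kcal/mol between the two. In its class, 162 steps computed alike, the same change comes to -0.6 kcal/mol in the median and to between -1.7 kcal/mol and +0.2 kcal/mol in eight of ten: this step lies inside that span. A median move of -0.6 kcal/mol is less than the scatter around it: the allowance counts for more than the median; the barrier at B3LYP-D3(BJ)/def2-SVP of a next step computed alike is estimated by its barrier at B3LYP/def2-SVP with the class's median added, give or take 1.1 kcal/mol: of the steps counted, eight of ten or more bear that out. With nothing added this step's barriers at B3LYP/def2-SVP and at B3LYP-D3(BJ)/def2-SVP lie 0.5 kcal/mol apart; with the median added the sum reads 77.6 kcal/mol and misses by 0.1 kcal/mol: within the allowance. The 162 steps counted include this step.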